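Right, everyone, eyes on the two partners. In `C[N:8]=[N+:1]=[N-:9]` a methyl group sits on N8, N1 stands in the middle of the three nitrogens with the formal plus charge, and N9 closes the chain with the formal minus charge. In `CC(=O)[C:3]#[CH:7]` an acetyl group sits on C3, and C7 carries a hydrogen. Put the two side by side and you have the step as drawn: `C[N:8]=[N+:1]=[N-:9].CC(=O)[C:3]#[CH:7]>>CC(=O)[c:3]1[n:8](C)[n:1][n:9][cH:7]1`. The step drawn here, read from left to right, is a 1,3-dipolar cycloaddition of an azide to an alkyne.

Which atom goes with which? Read it off the labels: N8 is bonded to C3 on the right-hand side, and N9 to C7. So two bonds form, N8-C3 and N9-C7. What stays as it was? The methyl group stays on N8, the acetyl group stays on C3, and the hydrogen stays on C7. What about N1? It stands between N8 and N9 on both sides of the arrow and gets no new partner. Now count the ring atoms in `CC(=O)[c:3]1[cH:7][n:9][n:1][n:8]1C`: you find five. The methyl and acetyl groups stand on neighbouring ring atoms there. C3-C7 is a triple bond on the left and a ring bond on the right.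

Now you want numbers, and here are the terms we work in: the level is B3LYP-D3(BJ)/def2-SVP in the gas phase, the energies are given in electronic energy and a barrier is counted from the complex of the two partners, unless something else is named. The bond orders are of Wiberg's kind, in the IAO basis.

Take the atoms that the new bonds join, N8 with C3 and N9 with C7, and look at where they stand. 2% of the way along the stretch of the path in which the bonds change, the electronic energy at B3LYP-D3(BJ)/def2-SVP in the gas phase lies 10.1 kcal/mol above the complex of the two partners; N8-C3 measures 2.50 Å (bond order 0.06), N9-C7 measures 2.43 Å (0.09).

Now for the top of the climb. Where does the transition state lie? The transition state is reached at 31% of the stretch of the path in which the bonds change. How far have the two forming bonds come there? At the transition state the two forming bonds stand, on average, at 23% of their change in bond order; under 40% counts as early and over 60% as late, so it is early; the per cent of the stretch measures something else, the place on the way. How high is it, then? In the calculation the climb comes out as a barrier of 17.6 kcal/mol at B3LYP-D3(BJ)/def2-SVP in the gas phase, in electronic energy, above the complex of the two partners. Beside it stands a barrier of 21.3 kcal/mol at ωB97M-V/def2-TZVP//B3LYP-D3(BJ)/def2-SVP in the gas phase, in electronic energy, above the complex of the two partners. The path runs in one stage.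

Then turn back to N8-C3 and N9-C7. What do you find for these two bonds on the other side of the saddle point? 77% of the way along the stretch of the path in which the bonds change, the electronic energy at B3LYP-D3(BJ)/def2-SVP in the gas phase lies 24.2 kcal/mol below the complex of the two partners; N8-C3 measures 1.72 Å (bond order 0.89), N9-C7 measures 1.53 Å (1.07). The path goes on beyond the point at 77% of that stretch: the energy there is still 49.9 kcal/mol above the minimum at the product end of the path. For the whole step you have a reaction energy of -74.1 kcal/mol at B3LYP-D3(BJ)/def2-SVP in the gas phase, in electronic energy, between the minima at the two ends of the path.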